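A: The forecaster could see the structures, the bonds that change, the level, the medium and what was asked. It could see no number of the calculation. The step as drawn: `c12ccccc2ccc(S[C@@H]2O[C@@H]([C@@H:7](O)[C@@H:1]([C@H]2NC(=O)CCC)[O:5][C:2](C)=[O:8])CO)c1>>[C@H]1(O[C@@H]([C:7](O)=[CH:1][C@H]1NC(=O)CCC)CO)Sc1ccc2ccccc2c1.[C:2]([OH:8])(=[O:5])C`

B: What kind of step is it?

A: The drawing shows a loss of acetic acid from an acetate.

B: Read the atoms for me.

A: C1 bears the acetate through O5. C2 is the carbonyl carbon of that acetate, and O8 is its carbonyl oxygen. C7 is the ring neighbour of C1, and it bears H7 and a hydroxyl group. O8-H7 forms, while C1-O5 and C7-H7 break. C2-O8 turns into a single bond, O5-C2 rises to a double bond, and C1-C7 rises to a double bond.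

B: What did the forecaster make of that?

A: The forecaster pictured the carbon-oxygen bond stretching well ahead of the proton transfer. It reasoned that C1 would gain some cationic character and the acetate some carboxylate character. In the gas phase this charge separation should find no stabilisation, and the barrier should pay for that.

B: And the ring?

A: The forecaster thought the rigid ring would cost some distortion. The amide-bearing carbon should disfavour positive charge at C1. The hydroxyl group on C7 should help in the other direction. The forecaster concluded that these effects would nearly cancel.

B: What about the two breaking bonds?

A: The forecaster expected C1-O5 to be substantially broken at the transition state. It expected C7-H7 to be stretched moderately. It reasoned that transfer to the carbonyl oxygen should come slightly behind the loss of the leaving group.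

B: Now the calculation. What stands behind its numbers?

A: Energies and coordinates were produced by the neural network potential OrbMol v2. The potential aims to copy ωB97M-V in def2-TZVPD. Electronic energies were corrected by a small network taught on related steps at the potential's target DFT level. The zero is the starting minimum, with gas-phase electronic energy.

B: How high is the climb?

A: The calculation returns a barrier that comes to 55.1 kcal/mol. The blind guess of 47.0 kcal/mol for the barrier was 8.1 kcal/mol too low. The barrier rests on one starting conformer.

B: And the energy of the whole step?

A: This step carries an energy change of 4.9 kcal/mol between the two end minima, the products lying together as one complex.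

B: Take C1-O5.

A: The reactant has C1-O5 of length 1.44 Å at the path's reactant end, and the saddle point shows C1-O5 of length 2.00 Å at the transition state. The guess of 2.12 Å for C1-O5 came out 0.12 Å too long.

B: What do the bond orders say?

A: Wiberg bond orders were taken from GFN2-xTB. The optimised saddle point shows a C1-O5 bond order of 0.31 in the transition structure, an O8-H7 bond order of 0.41 and a C7-H7 bond order of 0.42.

B: And inside the acetate?

A: Its two carbon-oxygen bonds come to a C2-O8 bond order of 1.38 and an O5-C2 bond order of 1.48.

B: The ring bond between the two carbons?

A: That bond stands at a C1-C7 bond order of 1.34.

B: Now the hydrogen, on the oxygen side.

A: The product has O8-H7 of length 0.97 Å at the end of the path, and the saddle point shows O8-H7 of length 1.27 Å at the saddle point.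

B: And on the carbon side?

A: The reactant has C7-H7 measuring 1.09 Å at the reactant end of the path, and the saddle point shows C7-H7 measuring 1.36 Å at the transition state. The guess of 1.30 Å for C7-H7 was 0.06 Å too short. Electronic energies hold no zero-point energy, while a hydrogen moves in this step.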